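Student: Which bonds change in this step, and what should I make of its barrier?

Tutor: Start with what sits on and next to the reacting atoms in the drawing: `c1coc(C2CC[C:5](=[O+:9][O-:1])[CH2:3]C2)c1>>c1coc([C@H]2CC[C:5]([O:9][OH:1])=[CH:3]C2)c1`. The step drawn here, read from left to right, is a 1,4-shift of a hydrogen from the syn alkyl group of a carbonyl oxide to its end oxygen. C5 is a member of a six-membered carbon ring, and it carries O9 through a double bond. O9 carries O1 in turn, with a formal positive charge on O9 and a formal negative charge on O1. C3 is the ring methylene beside C5, and H3 is one of its two hydrogens. A furan ring, joined through the carbon beside its oxygen, sits on the ring carbon opposite C5. Now take the bonds one at a time. H3-C3 breaks, and the new bond H3-O1 forms at the end oxygen. C3-C5 rises to a double bond, and C5-O9 drops to a single bond. The product, `[OH:1][O:9][C:5]1=[CH:3]C[C@@H](c2ccco2)CC1`, has a chain of O9 and O1 on C5, capped by H3, and neither oxygen bears a formal charge as drawn.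

Every barrier here is an electronic energy at B3LYP-D3(BJ)/def2-SVP; nothing was optimised in a solvent model: the gas-phase geometries are kept, and the energy in such a model is computed on them as they are; as its zero a barrier has the reactant at its lowest located minimum. This step's barrier is 15.7 kcal/mol in the gas phase and 17.2 kcal/mol in a conductor-like polarizable continuum model of toluene; that makes a shift of +1.5 kcal/mol. In the class as counted, 63 steps, the median shift of the barrier is +1.0 kcal/mol; eight of ten lie between +0.5 kcal/mol and +1.6 kcal/mol; this step, itself not counted, lies within that span. Should a further step of the class come up, the class's rule gives that step's barrier in the conductor-like model of toluene as the one in the gas phase plus 1.0 kcal/mol, in most cases within 0.6 kcal/mol (so far does the span reach from its median); the margin is as wide as the shift scatters in the class and says nothing of a model's accuracy; more than half of the median shift is margin here (0.6 kcal/mol of 1.0 kcal/mol): the direction carries to a further step, the size much less so. With this step's own numbers the rule reads 15.7 kcal/mol plus 1.0 kcal/mol, or 16.7 kcal/mol, and the calculation in the conductor-like model of toluene has 17.2 kcal/mol; the two lie 0.5 kcal/mol apart, inside the margin; had nothing been added, 1.5 kcal/mol would lie between the two.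

How often such an estimate holds was counted on some computed cases of the class; for further cases it may hold less often.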